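Start with the drawing, everyone: `C[Se@:6](=[O:5])[C@:2]1(C#N)CCCCC[CH2:8]1>>C[Se:6][OH:5].N#C[C:2]1=[CH:8]CCCCC1`. What sits where? C2 is a carbon of a seven-membered ring, and it carries two groups: a cyano group and the selenium Se6, which bears a methyl group and the oxygen O5. Next to C2 in the ring stands C8, and C8 carries the hydrogen H8.

Which bonds must change? The H8-O5 bond forms, H8-C8 breaks and C2-Se6 breaks. C8-C2 rises to a double bond, and Se6-O5 drops to a single bond. The cyano group stays on C2, and the selenium leaves the ring with its methyl group and O5. At the transition state, the reacting atoms form a ring of five atoms. As drawn, from left to right, this step is a selenoxide syn elimination.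

So how high is this saddle point, and how many numbers can you quote for it? First the ground rules: what follows is electronic energy at ωB97M-V/def2-TZVP on geometries from B3LYP-D3(BJ)/def2-SVP in the gas phase, with each barrier counted from the reactant at its lowest located minimum, wherever nothing else is named. On that footing, the calculation finds a barrier of 23.1 kcal/mol above the reactant at its lowest located minimum, in electronic energy at ωB97M-V/def2-TZVP//B3LYP-D3(BJ)/def2-SVP in the gas phase.

Now go through the kinds of energy, one at a time. What happens once zero-point energy comes in? You then have a barrier of 20.2 kcal/mol above the reactant at its lowest located minimum, in electronic energy with zero-point energy at ωB97M-V/def2-TZVP//B3LYP-D3(BJ)/def2-SVP in the gas phase. And enthalpy? Here you read a barrier of 19.9 kcal/mol above the reactant at its lowest located minimum, in enthalpy at ωB97M-V/def2-TZVP//B3LYP-D3(BJ)/def2-SVP in the gas phase. What about free energy? The saddle point stands at a barrier of 20.6 kcal/mol above the reactant at its lowest located minimum, in free energy (harmonic, 1 atm) at ωB97M-V/def2-TZVP//B3LYP-D3(BJ)/def2-SVP in the gas phase.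

Next come the low modes. The treatment after Grimme gives each vibration an entropy between that of a harmonic oscillator and that of a free rotor, the softer the vibration the closer to the rotor, while zero-point energy and enthalpy stay harmonic. With that treatment, you arrive at a barrier of 20.5 kcal/mol above the reactant at its lowest located minimum, in free energy (low modes after Grimme, 1 atm) at ωB97M-V/def2-TZVP//B3LYP-D3(BJ)/def2-SVP in the gas phase.

What does the standard state do? Take the harmonic treatment once more, and you find a barrier of 20.6 kcal/mol above the reactant at its lowest located minimum, in free energy (harmonic, 1 M) at ωB97M-V/def2-TZVP//B3LYP-D3(BJ)/def2-SVP in the gas phase. The treatment after Grimme comes out as a barrier of 20.5 kcal/mol above the reactant at its lowest located minimum, in free energy (low modes after Grimme, 1 M) at ωB97M-V/def2-TZVP//B3LYP-D3(BJ)/def2-SVP in the gas phase.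

And where does the step lead? The step has a -7.6 kcal/mol reaction energy between the minima at the two ends of the path, in electronic energy at ωB97M-V/def2-TZVP//B3LYP-D3(BJ)/def2-SVP in the gas phase. The path shows a -10.3 kcal/mol reaction energy between the minima at the two ends of the path, in electronic energy at B3LYP-D3(BJ)/def2-SVP in the gas phase.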